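What does this step cost, and what does its transition state look like next to a forecast made from the structures alone?

Start with what the forecaster could see: the structures, the bonds that change, the level, the medium and what was asked. It saw no number of the calculation. Here is the step as drawn: `C[CH:2]([CH3:8])[S@:5](C)=[N:9]C(=O)c1ccccc1Cl>>C[CH:2]=[CH2:8].C[S:5][NH:9]C(=O)c1ccccc1Cl`. As drawn, from left to right, this step is a syn elimination of a sulfilimine over five centres, the nitrogen taking the beta hydrogen, giving an alkene and a sulfenamide.

Read the drawing first. S5 carries a methyl group, C2 and N9. C2 carries a methyl group and C8, and N9 carries the acyl group with its chlorinated ring. H8-N9 forms, H8-C8 and C2-S5 break, C8-C2 rises to a double bond, and S5-N9 drops to a single bond.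

The forecaster reasoned that N9 would act as an internal base and pull H8 off C8 as C2-S5 cleaved. It judged that the acyl group would make N9 a poorer base and raise the barrier. It argued that N9 should still be a stronger base than the oxygen of the analogous sulfoxide, so the barrier should sit below that case. The forecaster thought the five-membered cycle would keep the barrier above that of a simple proton transfer. It pictured C2-S5 stretched beyond its normal length but still unbroken. H8 should sit between C8 and N9, slightly closer to N9. That balance should place the transition state centrally along the path.

Now to the calculation. Unless the sentence names something else, read every energy as free energy (low modes after Grimme, 1 atm) at ωB97M-V/def2-TZVP on geometries from B3LYP-D3(BJ)/def2-SVP in the gas phase and every barrier as measured from the minimum at the reactant end of the path. The transition state is a saddle point with a single imaginary frequency of 708i cm-1. The step has a barrier that comes to 29.1 kcal/mol above the minimum at the reactant end of the path, in free energy (low modes after Grimme, 1 atm) at ωB97M-V/def2-TZVP//B3LYP-D3(BJ)/def2-SVP in the gas phase. The blind forecast of 27.0 kcal/mol for the barrier in free energy (low modes after Grimme, 1 atm) above the minimum at the reactant end of the path at ωB97M-V/def2-TZVP//B3LYP-D3(BJ)/def2-SVP in the gas phase was 2.1 kcal/mol too low. The step also carries a reaction energy of -7.0 kcal/mol between the minima at the two ends of the path, in free energy (low modes after Grimme, 1 atm) at ωB97M-V/def2-TZVP//B3LYP-D3(BJ)/def2-SVP in the gas phase.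

Next, the geometry. Take the bond that H8 leaves: the path opens with H8-C8 measuring 1.10 Å at the reactant end of the path and comes to H8-C8 measuring 1.27 Å at the transition state. The forecast of 1.38 Å for H8-C8 was 0.11 Å too long. The sulfur-carbon bond runs from C2-S5 measuring 1.85 Å at the reactant end of the path to C2-S5 measuring 2.44 Å at the transition state. The forecast of 2.35 Å for C2-S5 was 0.09 Å too short, which counts as a hit. For the bond that H8 forms to nitrogen, the path has H8-N9 measuring 1.44 Å and then H8-N9 measuring 1.02 Å at the product end of the path. At the transition state H8 is closer to C8, so the forecast that it would sit slightly closer to N9 does not hold.

Lengths tell one part of the story, and electrons tell another. The charges are IAO charges and the bond orders are of Wiberg's kind, in the IAO basis, at B3LYP-D3(BJ)/def2-SVP. The saddle point carries a bond order of 0.34 for H8-N9 at the transition state, a bond order of 0.55 for H8-C8 and a bond order of 0.42 for C2-S5. Between the two carbons stands a bond order of 1.33 for C8-C2. On sulfur, the path opens with S5 with a charge of 0.86 e at the reactant end of the path and comes to S5 with a charge of 0.50 e at the transition state. On nitrogen, it opens with N9 with a charge of -0.68 e at the reactant end of the path and comes to N9 with a charge of -0.54 e at the transition state.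

What moves across the saddle point? Of the stretching of the three forming and breaking bonds in the imaginary mode, H8-N9 makes up 57%. For the bond that H8 leaves, of the stretching of the three forming and breaking bonds in the imaginary mode, H8-C8 makes up 41%. For the sulfur-carbon bond, of the stretching of the three forming and breaking bonds in the imaginary mode, C2-S5 makes up 2%.

How does the whole change run? Along the path the bonds change in one stage. For the transfer of H8, along the path H8-C8 and H8-N9 change together, and H8-C8 and H8-N9 are about equally far along at the transition state. Counted bond by bond, H8-N9 has covered 39% of the way to its product bond order at the transition state. On the carbon side, H8-C8 has covered 42% of the way to its product bond order. At sulfur, C2-S5 has covered 54% of the way to its product bond order. The three forming and breaking bonds have made 45% of their change in bond order on average. The blind forecast that the transition state would be central holds: this is a central transition state.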